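In `C(CCCCC(/C=C\C#CC#CC([CH:4]=[CH2:9])=O)=O)CC.F[C:8](F)F>>C(=O)(C#CC#C/C=C\C(=O)CCCCCCC)[CH:4][CH2:9][C:8](F)(F)F`, C9 of the substrate is a methylene carbon double-bonded to C4, C4 bears a carbonyl group, and C8 is the radical carbon of the trifluoromethyl radical, with three fluorine atoms on it.

As drawn, the step is an attack of a carbon radical on the unsubstituted end of an alkene that bears a carbonyl group.

Which bonds change? C9-C8 is the new bond, and C9-C4 drops to a single bond. In the product, C4 is drawn as a radical carbon next to the carbonyl group.

What might the structures promise? The forecaster judged the trifluoromethyl radical to be very reactive and expected a strongly exothermic step with an early transition state. The forecaster reasoned that an electrophilic radical would meet an electron-poor alkene, which should raise the barrier slightly. It reasoned that the conjugating carbonyl group would stabilize the developing radical and lower the barrier. The forecaster thought these effects would largely offset each other. It reasoned that weak binding between the partners would add to the barrier. An early transition state should leave the forming C9-C8 bond long.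

How long is the forming bond? The optimised structures have C9-C8 measuring 2.46 Å at the transition state and C9-C8 at 1.52 Å at the end of the path.

The blind forecast of 2.38 Å for C9-C8 in the transition structure ended up 0.08 Å too short.

And the double bond? The calculation yields a C9-C4 length of 1.33 Å at the start of the path, C9-C4 at 1.34 Å at the saddle point and C9-C4 at 1.48 Å in the path's last minimum.

How high is the barrier? Barriers start from the complex of both partners, in gas-phase electronic energy. A neural network potential named OrbMol v2 provided the energies and coordinates. The climb comes out as a 3.4 kcal/mol barrier. The start is one located arrangement of the partners, in one conformer, which need not be the lowest.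

The blind forecast of 4.0 kcal/mol for the barrier ended up 0.6 kcal/mol too high.

Where does the step finish? The calculation finds a -39.9 kcal/mol reaction energy from start to end of the path. The potential aims to copy ωB97M-V in def2-TZVPD.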